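`N=[C:5]=[C:3]=N.[H][H]`

At the saddle point the reacting atoms C3, C5, Ha and Hb form a ring of four atoms, and every bond that changes lies in that ring. The starting materials are `N=[C:5]=[C:3]=N`, a chain in which the two carbon atoms are drawn with a double bond to each other and each also with a double bond to a terminal nitrogen, and the hydrogen molecule `[H][H]`. The product is `[H]/N=[CH:5]\[CH:3]=N/[H]`. Reading the drawn structures side by side gives the bookkeeping of the step. C3-Hb forms and C5-Ha forms, so each carbon atom takes up one hydrogen atom. Hb-Ha breaks, so the hydrogen molecule is used up across the two neighbouring carbons. C3-C5 drops to a single bond, while both carbon-nitrogen double bonds remain as drawn. The whole reaction is `N=[C:5]=[C:3]=N.[H][H]>>[H]/N=[CH:5]\[CH:3]=N/[H]`.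

The saddle point and the minima on both sides were optimised at B3LYP-D3(BJ)/def2-SVP in the gas phase; every other level enters as a single point on those structures. Two questions are then open. How high is the barrier of this addition? By how much does the number differ when another level is applied to the same set of structures?

For the convention, what follows is electronic energy at B3LYP-D3(BJ)/def2-SVP in the gas phase wherever nothing else is named, with each barrier counted from the separated molecules. The dispersion term of the geometry's own level can be taken apart from the rest: at B3LYP-D3(BJ)/def2-SVP, in electronic energy, the D3(BJ) dispersion term lowers the barrier, counted from the separated molecules, by 2.3 kcal/mol. Next come the two levels with the triple-zeta basis set, in the order of their names. For the first of them, set against B3LYP-D3(BJ)/def2-SVP, M06-2X/def2-TZVP//B3LYP-D3(BJ)/def2-SVP raises the barrier, counted from the separated molecules, by 4.7 kcal/mol, both in electronic energy in the gas phase. For the second, set against B3LYP-D3(BJ)/def2-SVP, ωB97M-V/def2-TZVP//B3LYP-D3(BJ)/def2-SVP raises the barrier, counted from the separated molecules, by 1.6 kcal/mol, both in electronic energy in the gas phase. With the shifts stated, the barriers themselves can be set side by side for this one saddle point: the barrier in electronic energy above the separated molecules in the gas phase, always with the saddle point and the minima on both sides as optimised at B3LYP-D3(BJ)/def2-SVP, comes to 41.5 kcal/mol at B3LYP-D3(BJ)/def2-SVP, 43.8 kcal/mol at B3LYP/def2-SVP, 46.2 kcal/mol at M06-2X/def2-TZVP and 43.1 kcal/mol at ωB97M-V/def2-TZVP.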